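Here is what the forecaster saw, and what you have on the board now: `N#CC/[CH:7]=[S+:1]/[O-:5].FC(F)(F)[C:2]#[C:8]C(F)(F)F>>N#CC[C@H:7]1[S:1][O:5][C:8](C(F)(F)F)=[C:2]1C(F)(F)F`. The forecaster reasoned at once that the two trifluoromethyl groups should lower the empty orbital of the alkyne and leave it an activated partner.

The step drawn here, read from left to right, is a 1,3-dipolar cycloaddition of a sulfine (a thiocarbonyl oxide) to an alkyne.

To keep the names straight, partner A is `N#CC/[CH:7]=[S+:1]/[O-:5]`, which bears S1, O5 and C7, and partner B is `FC(F)(F)[C:2]#[C:8]C(F)(F)F`, which bears C2 and C8. Take the drawing apart with me. In partner A, S1 stands between C7 and O5, with a formal plus on sulfur and a formal minus on oxygen, and C7 carries a hydrogen and the cyanomethyl group. In partner B, each of the carbons C2 and C8 carries one trifluoromethyl group. In the product, C7 is bonded to C2 and O5 to C8, in a ring of five atoms: C7, S1, O5, C8 and C2. So C7-C2 and O5-C8 are the two bonds that form, and C7-S1 drops to a single bond. The triple bond between C2 and C8 is drawn as a double bond in the product.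

What about the other partner? The forecaster judged that the saturated carbon between C7 and the cyano group would leave partner A nucleophilic at carbon. The forecaster pictured electrons passing from the filled orbital of partner A into partner B, with the larger coefficient of that orbital on C7. What should that do to the two forming bonds? The forecaster reasoned that C7-C2 should be the shorter of them at the transition state and that O5-C8 should be clearly longer.

And where on the path should the transition state lie? The forecaster argued that turning a triple bond into a double bond plus two new single bonds would make the step strongly downhill. The forecaster concluded that the transition state should come early, with long forming bonds. How high should the barrier be? The forecaster guessed its height from the activated alkyne and the nucleophilic sulfine.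

So far you have only structures and reasoning, so let us open the calculation. The saddle point between the two sides carries a single imaginary frequency of 338i cm-1. Along the path the bonds change in one stage.

Now the energies. Barriers are counted from the separated molecules; unless something else is named they are given in enthalpy, in the gas phase, at ωB97M-V/def2-TZVP//B3LYP-D3(BJ)/def2-SVP. The first figure on the board is a 3.8 kcal/mol barrier in electronic energy above the separated molecules at B3LYP-D3(BJ)/def2-SVP in the gas phase. The figure to hold on to is a 14.5 kcal/mol barrier in enthalpy above the separated molecules at ωB97M-V/def2-TZVP//B3LYP-D3(BJ)/def2-SVP in the gas phase. The blind forecast of 15.0 kcal/mol for the barrier in enthalpy above the separated molecules at ωB97M-V/def2-TZVP//B3LYP-D3(BJ)/def2-SVP in the gas phase lies 0.5 kcal/mol over the calculated value and counts as a hit. Across the whole step you find a reaction energy in enthalpy between the separate, relaxed molecules of the two sides at ωB97M-V/def2-TZVP//B3LYP-D3(BJ)/def2-SVP in the gas phase that comes to -58.6 kcal/mol.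

What does it cost to bring the two partners into their saddle-point shapes? The electronic distortion energy of partner B at B3LYP-D3(BJ)/def2-SVP in the gas phase, 12.0 kcal/mol, is larger than that of partner A, 9.1 kcal/mol. Against that cost stands an electronic interaction energy of -17.4 kcal/mol between the two distorted partners at the transition state at B3LYP-D3(BJ)/def2-SVP in the gas phase.

Now look at the geometry of the forming bonds. The optimised structure has C7-C2 measuring 2.36 Å at the transition state. The forecast of 2.15 Å for C7-C2 is 0.21 Å shorter than the calculated value. On the oxygen side the same structure has O5-C8 measuring 2.03 Å. The forecast of 2.40 Å for O5-C8 is 0.37 Å longer than the calculated value. The guess that C7-C2 would be the shorter forming bond does not hold: O5-C8 is the shorter. For scale, the path ends with C7-C2 measuring 1.52 Å at the product end of the path and O5-C8 measuring 1.34 Å.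

One note on the bookkeeping: the charges are IAO charges and the bond orders are of Wiberg's kind, in the IAO basis, at B3LYP-D3(BJ)/def2-SVP. How far have the bonds come? The new bonds show a C7-C2 bond order of 0.28 at the transition state and an O5-C8 bond order of 0.33. Among the old bonds you see a C7-S1 bond order of 1.41, a C2-C8 bond order of 2.42 and an S1-O5 bond order of 1.17. On average the two forming bonds stand at 28% of their change in bond order, and at the transition state, O5-C8 and C7-C2 are about equally far along. As to where the saddle point stands on the path, the blind forecast that the transition state would be early holds: the transition state is early.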